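`C[C:4](=[CH2:5])[C-:6](c1cccc(Cl)c1)[N+:1](C)=[CH2:2]`

How much of the new C2-C5 bond is in place when this open chain of five atoms reaches its saddle point? We put the step on the board: `C[C:4](=[CH2:5])[C-:6](c1cccc(Cl)c1)[N+:1](C)=[CH2:2]>>C[C:4]1=[C:6](c2cccc(Cl)c2)[N:1](C)[CH2:2][CH2:5]1`. The step drawn here, read from left to right, is a 1,5-electrocyclisation of a C-vinyl azomethine ylide.

Let us read the left side along the chain. C5 is a terminal methylene, double-bonded to C4, and C4 carries a methyl group. C4 is joined to C6, which bears the formal negative charge and a chlorophenyl ring. C6 is bonded to N1, which bears the formal positive charge and a methyl group, and N1 is double-bonded to the methylene C2. On the right, C2 and C5 are joined. The product holds a five-membered ring, and both formal charges are gone.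

C2-C5 forms, and nothing breaks. In the drawing, C4-C5 drops to a single bond, N1-C2 drops to a single bond, and C6-C4 rises to a double bond.

So we ask how wide the gap between the two methylene ends is at the saddle point. The calculation finds C2-C5 measuring 2.46 Å at the transition state, against C2-C5 measuring 1.54 Å at the product end of the path.

By bond order is meant the Wiberg bond order in the IAO basis, by charge the IAO charge, at B3LYP-D3(BJ)/def2-SVP. The new bond carries a C2-C5 bond order of 0.40 at the transition state, and C2-C5 stands at 30% of its change in bond order. What about the three bonds of the chain that change their order? The saddle point has a C6-C4 bond order of 1.39, an N1-C2 bond order of 1.31 and a C4-C5 bond order of 1.47.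

Does charge shift at the two ends that meet? The optimised structures give C2 with a charge of -0.33 e at the reactant end of the path and C2 with a charge of -0.25 e at the transition state. At the other end stand C5 with a charge of -0.36 e at the reactant end of the path and C5 with a charge of -0.35 e at the transition state.

Where on the path are we? The transition state is early, and the path runs in one stage.

Now, how high is the climb? What follows is electronic energy at ωB97M-V/def2-TZVP on geometries from B3LYP-D3(BJ)/def2-SVP in the gas phase, with each barrier counted from the reactant at its lowest located minimum, wherever nothing else is named. For this ring closure the calculation gives a barrier that comes to 9.9 kcal/mol in electronic energy above the reactant at its lowest located minimum at ωB97M-V/def2-TZVP//B3LYP-D3(BJ)/def2-SVP in the gas phase.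

And where does the step end? The five-membered ring comes out with a reaction energy that comes to -50.6 kcal/mol in electronic energy between the reactant and the product, each at its lowest located minimum at ωB97M-V/def2-TZVP//B3LYP-D3(BJ)/def2-SVP in the gas phase.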